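`CC(=O)N[c:4]1o[cH:2][cH:6][cH:5]1.C[N:9]=[O:1]`

On the furan side of this reaction, the place to look is C4, the ring carbon beside the ring oxygen, which carries the group being changed. Across that oxygen sits C2, which bears a hydrogen in every member, and between them lie C5 and C6. The partner is the same small nitroso compound each time, `C[N:9]=[O:1]`, with a methyl on N9 and O1 as its oxygen. Take the acetamido case as the worked example: `CC(=O)N[c:4]1o[cH:2][cH:6][cH:5]1.C[N:9]=[O:1]>>CC(=O)N[C@:4]12O[C@H:2]([CH:6]=[CH:5]1)[N:9](C)[O:1]2`.

The job on the bench drawing is the same for all six. Two bonds form, C2-N9 and C4-O1, and the reacting atoms make a ring of six atoms at the transition state. C6-C5 rises to a double bond, while C2-C6, C5-C4 and N9-O1 each drop to a single bond.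

What differs sits directly on a reacting atom, the carbon that picks up O1. Sort the groups by the atom joined to C4. The chloro and bromo members put a halogen there. The methoxy and methylthio members put an oxygen and a sulfur, each carrying a methyl. The acetamido member puts a nitrogen carrying a hydrogen and a carbonyl group, and the ethyl member puts a carbon.

Three questions, then. How high is the barrier in each member, how far have the new bonds come at the transition state, and what goes along with the barrier?

For the energies, unless something else is named, an energy here is an electronic energy at ωB97M-V/def2-TZVP on geometries from B3LYP-D3(BJ)/def2-SVP in the gas phase, and a barrier is counted from the separated molecules. The lowest barrier in electronic energy above the separated molecules at ωB97M-V/def2-TZVP//B3LYP-D3(BJ)/def2-SVP in the gas phase in the series is 11.4 kcal/mol, for the methoxy member. The highest barriers in electronic energy above the separated molecules at ωB97M-V/def2-TZVP//B3LYP-D3(BJ)/def2-SVP in the gas phase in the series are about the same: 18.7 kcal/mol for the bromo member and 18.4 kcal/mol for the chloro member. Of the other three, the calculation has a 12.9 kcal/mol barrier in electronic energy above the separated molecules at ωB97M-V/def2-TZVP//B3LYP-D3(BJ)/def2-SVP in the gas phase for the acetamido member. The methylthio furan comes in with a 15.2 kcal/mol barrier in electronic energy above the separated molecules at ωB97M-V/def2-TZVP//B3LYP-D3(BJ)/def2-SVP in the gas phase for the methylthio member. The ethyl furan stands at a 16.2 kcal/mol barrier in electronic energy above the separated molecules at ωB97M-V/def2-TZVP//B3LYP-D3(BJ)/def2-SVP in the gas phase for the ethyl member. The series spans a range of 7.3 kcal/mol between the lowest and the highest value of the barrier in electronic energy above the separated molecules at ωB97M-V/def2-TZVP//B3LYP-D3(BJ)/def2-SVP in the gas phase in the series.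

At the transition state, which of the two new bonds has come further? Bond orders are Wiberg bond orders in the IAO basis, at B3LYP-D3(BJ)/def2-SVP. The transition state is central in all six members. Take the methoxy furan: C2-N9 stands at 67% of its change in bond order at the transition state of the methoxy member, and C4-O1 stands at 23% of its change in bond order. On the bromo side, C2-N9 stands at 77% of its change in bond order at the transition state of the bromo member, and C4-O1 stands at 37% of its change in bond order. At the transition state of the methylthio member, C4-O1 is less advanced than C2-N9.

How evenly do the two new bonds change across the six? The calculation assigns a synchronicity of 0.51 at the transition state of the methoxy member, a synchronicity of 0.56 at the transition state of the acetamido member and a synchronicity of 0.60 at the transition state of the methylthio member. The remaining three carry a synchronicity of 0.63 at the transition state of the chloro member, a synchronicity of 0.65 at the transition state of the bromo member and a synchronicity of 0.66 at the transition state of the ethyl member.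

Now the overall step, from furan and partner to the bridged product. The methoxy case comes with a reaction energy of -13.9 kcal/mol in electronic energy between the separate, relaxed molecules of the two sides at ωB97M-V/def2-TZVP//B3LYP-D3(BJ)/def2-SVP in the gas phase for the methoxy member. Next stands a reaction energy of -9.7 kcal/mol in electronic energy between the separate, relaxed molecules of the two sides at ωB97M-V/def2-TZVP//B3LYP-D3(BJ)/def2-SVP in the gas phase for the acetamido member. Beside it comes a reaction energy of -9.5 kcal/mol in electronic energy between the separate, relaxed molecules of the two sides at ωB97M-V/def2-TZVP//B3LYP-D3(BJ)/def2-SVP in the gas phase for the ethyl member. The chloro furan has a reaction energy of -8.8 kcal/mol in electronic energy between the separate, relaxed molecules of the two sides at ωB97M-V/def2-TZVP//B3LYP-D3(BJ)/def2-SVP in the gas phase for the chloro member. Its bromo relative has a reaction energy of -8.3 kcal/mol in electronic energy between the separate, relaxed molecules of the two sides at ωB97M-V/def2-TZVP//B3LYP-D3(BJ)/def2-SVP in the gas phase for the bromo member. The sulfur-linked group gives a reaction energy of -6.0 kcal/mol in electronic energy between the separate, relaxed molecules of the two sides at ωB97M-V/def2-TZVP//B3LYP-D3(BJ)/def2-SVP in the gas phase for the methylthio member.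

Does the reaction energy go along with the barrier here?

Among the six members, in eight of the ten pairs that differ in both, the lower barrier in electronic energy above the separated molecules at ωB97M-V/def2-TZVP//B3LYP-D3(BJ)/def2-SVP in the gas phase goes with the lower reaction energy between the separate, relaxed molecules of the two sides, in the other two with the higher; in three further pairs the barrier differs though the reaction energy does not.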